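`FC(F)(F)[C:3]([O:1][CH2:8][C:5]#[CH:6])=[CH2:4]`

Groups at the reacting atoms, straight from the drawing: C3 carries the trifluoromethyl group, O1 and the methylene end C4, and O1 also carries the propargyl chain: `FC(F)(F)[C:3]([O:1][CH2:8][C:5]#[CH:6])=[CH2:4]>>FC(F)(F)[C:3](=[O:1])[CH2:4][CH:6]=[C:5]=[CH2:8]`. As drawn, from left to right, this step is a propargyl Claisen-type [3,3]-sigmatropic rearrangement to an allene.

Notes on the reactant. It is an ether, and O1 has two carbon neighbours. One is C3, an alkene carbon double-bonded to C4. The other is C8, a methylene carbon joined to C5, and C5 is triple-bonded to C6, which bears one hydrogen. Nothing sits on C4, C6 or C8 beyond hydrogen, and C5 carries no hydrogen at all. The trifluoromethyl group is the one substituent in the molecule, and its bond to C3 stays as drawn on both sides of the arrow.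

Read the chain in order: C4, C3, O1, C8, C5, C6. That is six atoms, with the double bond at one end and the triple bond at the other. Now the bookkeeping. C4-C6 forms, joining the two ends of that chain. O1-C8 breaks. That makes one bond formed and one broken, and the other four changes are changes of order. C3-O1 rises to a double bond, C4-C3 drops to a single bond, C8-C5 rises to a double bond, and C5-C6 drops to a double bond. At the saddle point the reacting atoms form a ring of six atoms.

What is new in `[CH2:8]=[C:5]=[CH:6][CH2:4][C:3](=[O:1])C(F)(F)F`: a ketone carbonyl at C3, which still bears the trifluoromethyl group; a methylene C4 bonded to C3 and C6; and an allene along C6, C5 and C8, with C8 now its methylene end.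

On geometries from B3LYP-D3(BJ)/def2-SVP throughout: electronic energies in the gas phase, with barriers from the reactant at its lowest located minimum. The barrier of this step: 27.2 kcal/mol at B3LYP/def2-SVP; 24.5 kcal/mol at B3LYP-D3(BJ)/def2-SVP; the move, -2.7 kcal/mol. That move has a median of -2.3 kcal/mol in its class (112 steps computed alike) and runs from -3.9 kcal/mol to -1.1 kcal/mol in eight of ten: this step lies inside that span. What to allow for on a next step of this class computed alike: 1.6 kcal/mol around the barrier at B3LYP/def2-SVP with the class's median added, as in eight of ten or more of these steps. This step's own sum, 24.9 kcal/mol, misses its barrier at B3LYP-D3(BJ)/def2-SVP by 0.4 kcal/mol: within the allowance; taken as it is, the barrier at B3LYP/def2-SVP misses that at B3LYP-D3(BJ)/def2-SVP by 2.7 kcal/mol; this step is one of the 112 steps counted.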